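I begin with the frontier orbitals of the two molecules in `C[CH:7]=[N+:4]=[N-:8].COc1ccc(N=[C:6]=[S:1])cc1>>COc1ccc(/N=[C:6]2\[C@@H:7](C)[N:4]=[N:8][S:1]2)cc1`. Partner A is `C[CH:7]=[N+:4]=[N-:8]`, which bears N4, C7 and N8, and partner B is `COc1ccc(N=[C:6]=[S:1])cc1`, which bears S1 and C6. Partner A has the HOMO of partner A at -5.7 eV at B3LYP-D3(BJ)/def2-SVP and the LUMO of partner A at -1.2 eV at B3LYP-D3(BJ)/def2-SVP. Partner B has the HOMO of partner B at -5.9 eV at B3LYP-D3(BJ)/def2-SVP and the LUMO of partner B at -1.1 eV at B3LYP-D3(BJ)/def2-SVP. Which way do electrons move? I compare the two possible pairings. The gap from the HOMO of partner A to the LUMO of partner B at B3LYP-D3(BJ)/def2-SVP, 4.7 eV, and the gap from the HOMO of partner B to the LUMO of partner A at B3LYP-D3(BJ)/def2-SVP, 4.7 eV, are about the same. I mark the direction of electron flow as open and turn to the drawing.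

The step drawn here, read from left to right, is a 1,3-dipolar cycloaddition of a diazo compound to an isothiocyanate.

Now I read the atoms. C7 carries a methyl group and a hydrogen. N4 carries the formal plus charge and N8 the formal minus charge. C6 stands between S1 and the nitrogen that bears the aryl ring with its methoxy group. Two bonds have to form. C7-C6 forms. N8-S1 forms. The product holds a five-membered ring. C7-N4 drops to a single bond. C6-S1 drops to a single bond. I have three questions now. Do the two new bonds grow in step? How far along the path is the saddle point? Which partner gives up electrons?

I take the geometry next. The saddle point has 1.98 Å for C7-C6 and 2.78 Å for N8-S1 at the transition state. Those distances need a measure of progress. By bond order is meant the Wiberg bond order in the IAO basis, by charge the IAO charge, at B3LYP-D3(BJ)/def2-SVP. The new bonds stand at C7-C6 with a bond order of 0.48 at the transition state and N8-S1 with a bond order of 0.18. The old bonds stand at C7-N4 with a bond order of 1.19 and C6-S1 with a bond order of 1.56. In terms of progress, C7-C6 has made 51% of its change in bond order, and N8-S1 has made 20% of its change in bond order. Along the path N8-S1 lags behind C7-C6. Along the path the bonds change in one stage. The transition state is early. That settles my first two questions. For the third I count charge. Partner A has given up 0.31 e of charge at the transition state.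

Now I turn to energies. Unless something else is named, barriers are counted from the complex of the two partners and given in electronic energy, in the gas phase, at ωB97M-V/def2-TZVP//B3LYP-D3(BJ)/def2-SVP. What does it cost to bend each partner into shape, and what does their contact give back? The 13.4 kcal/mol of electronic energy to distort partner A, the 21.5 kcal/mol of electronic energy to distort partner B and the electronic interaction energy of -22.1 kcal/mol between them add up to the barrier of 12.8 kcal/mol in electronic energy above the separated molecules at B3LYP-D3(BJ)/def2-SVP in the gas phase. How high is the climb from the complex? In the calculation, the step has a barrier of 19.7 kcal/mol in electronic energy above the complex of the two partners at ωB97M-V/def2-TZVP//B3LYP-D3(BJ)/def2-SVP in the gas phase. Where does the step end? The path closes with a reaction energy of -12.3 kcal/mol in electronic energy between the minima at the two ends of the path at ωB97M-V/def2-TZVP//B3LYP-D3(BJ)/def2-SVP in the gas phase.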